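`c1c(Cl)c[cH:2][c:6]([c:4]1Cl)-[c:7]1[n:8]c(C)c(NC(CC)CC)n[c:3]1[CH3:1]`
`COc1cc(OC)ccc1C(=O)/C=[CH:13]/[c:14]1[c:9]([n:12]n(-c2ccccc2)c1)-[c:15]1[c:10](ccc[cH:16]1)Cl`

A pyrazine ring and a benzene ring, joined by one single bond between C7 and C6: that is `c1c(Cl)c[cH:2][c:6]([c:4]1Cl)-[c:7]1[n:8]c(C)c(NC(CC)CC)n[c:3]1[CH3:1]`, molecule A. The pyrazine also carries a methyl group and a nitrogen bearing a branched alkyl chain, and the benzene ring has a second chlorine further round, away from the axis. Next come a pyrazole ring and a benzene ring, joined by the single bond C9-C15: that is `COc1cc(OC)ccc1C(=O)/C=[CH:13]/[c:14]1[c:9]([n:12]n(-c2ccccc2)c1)-[c:15]1[c:10](ccc[cH:16]1)Cl`, molecule B. A phenyl group sits on a ring nitrogen of the pyrazole, and a side chain runs out through a ketone to a dimethoxyphenyl ring.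

Alike at the moving part: each axis links a benzene ring to an aromatic ring containing nitrogen. Different there: the partner is a pyrazine in molecule A and a pyrazole in molecule B, with one atom fewer around the ring. The step, each time, is a turn about the bond linking two aromatic rings, through the flat form. For these notes I care about the atoms flanking the axis and what they carry. The source of the coordinates and energies is OrbMol v2, a neural network potential. Now the walk around each axis, flanking atoms first.

Around C7-C6 of molecule A, N8 is bare, C3 bears a methyl group, C2 bears a hydrogen and C4 bears a chlorine. Which atom meets which as the rings line up? At the top C3 of molecule A faces C2 and N8 faces C4. The twist about C7-C6 of molecule A moves from about 70° through 0° at the top to about 70°. On the edge where C3 of molecule A faces C2, the closest contact at the top is H1···H2 at 1.96 Å. Here H1 sits on the methyl group and H2 on the benzene ring.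

Next to the axis of molecule B, C10 bears a chlorine, C16 bears a hydrogen, C14 bears an alkene or imine carbon and N12 is bare. At the top C14 of molecule B faces C16 and N12 faces C10. The twist of one ring against the other of molecule B is about 60° at the outset, 9° at the top and about 70° at the finish. On the edge where C14 of molecule B faces C16, the closest contact at the top is H13···H16 at 1.94 Å. Here H13 is the alkene hydrogen and H16 the ring hydrogen.

Set the two edge lists side by side: in each molecule a chlorine passes a bare nitrogen, and a benzene hydrogen passes a carbon substituent on the partner ring. The potential was fitted to ωB97M-V/def2-TZVPD. Energies next, all on one footing. Counting starts at the first minimum, with gas-phase electronic energy. The calculation shows a barrier of 11.6 kcal/mol for molecule A and a barrier of 6.1 kcal/mol for molecule B. A single starting conformer stands behind each barrier. End minus start of molecule A is 0.1 kcal/mol, too little to call one the lower. End minus start of molecule B comes to 0.5 kcal/mol, and the two count as level. A single transition state was computed per molecule, and others may exist. Now the pair together, with the chlorine passing nitrogen in both turns. From molecule B to molecule A the barrier goes up by 5.5 kcal/mol. Keep the pyrazine and the pyrazole in view here, along with the outer groups on each. These are different molecules, so a gap in barrier need not come from the axis alone.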